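`C=C[N:5]=[N+:1]=[N-:3].CCC[C:7]1=[CH:4]CCC1`

I start with the ring of five atoms in which the bonds change: N5, N1 and N3 from one molecule, C4 and C7 from the other. Here it is in the vinyl member: `C=C[N:5]=[N+:1]=[N-:3].CCC[C:7]1=[CH:4]CCC1>>C=C[N:5]1[N:1]=[N:3][C@@H:4]2CCC[C@:7]12CCC`. Two bonds form, N5-C7 and N3-C4. C7-C4 drops to a single bond. N5-N1 drops to a single bond as well. C7 keeps its propyl group and C4 keeps its hydrogen.

Now the other member: `N#CC[N:5]=[N+:1]=[N-:3].CCC[C:7]1=[CH:4]CCC1>>CCC[C@@:7]12CCC[C@@H:4]1[N:3]=[N:1][N:5]2CC#N`. I lay the two drawings next to each other. The partner `CCC[C:7]1=[CH:4]CCC1` stands in both. One group differs. The vinyl group on N5 is replaced by the cyanomethyl group, a methylene carrying a cyano group. That group stands directly on N5. N5 is itself a reacting atom, one end of the new bond N5-C7.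

I have four questions. What happens to the barrier? How far has each new bond come at the transition state? What charge sits on N5 there? Where does each reaction end?

The barrier comes now, and I fix my energies. Unless something else is named, an energy here is an electronic energy at ωB97M-V/def2-TZVP on geometries from B3LYP-D3(BJ)/def2-SVP in the gas phase and a barrier is counted from the separated molecules. I put the two members side by side: from the cyanomethyl member to the vinyl member the barrier in electronic energy above the separated molecules at ωB97M-V/def2-TZVP//B3LYP-D3(BJ)/def2-SVP in the gas phase goes up by 2.0 kcal/mol, from 16.4 kcal/mol to 18.4 kcal/mol.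

On to the transition states. I need my terms for bonds and atoms: by bond order is meant the Wiberg bond order in the IAO basis, by charge the IAO charge, at B3LYP-D3(BJ)/def2-SVP. Where on the path do they stand? The transition state is early in both members.

The group stands on N5. The bond to ask about now is N5-C7. Then comes N3-C4, at the other end of the ring. How far has each come, and what sits on the carbons and on N3? The two members are about the same in the share of its change in bond order that N5-C7 has made, the share of its change in bond order that N3-C4 has made, the charge on N3, the charge on C7 and the charge on C4, all at the transition state. I take that as the finding for those bonds and atoms.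

One atom remains, N5 itself, the carrier of the group. The charge on N5 at the transition state of the vinyl member, -0.20 e, is more positive than that at the transition state of the cyanomethyl member, -0.25 e.

Now the end of the path. The vinyl member comes to a reaction energy for the vinyl member of -35.3 kcal/mol in electronic energy between the separate, relaxed molecules of the two sides at ωB97M-V/def2-TZVP//B3LYP-D3(BJ)/def2-SVP in the gas phase. The cyanomethyl member comes to a reaction energy for the cyanomethyl member of -36.3 kcal/mol in electronic energy between the separate, relaxed molecules of the two sides at ωB97M-V/def2-TZVP//B3LYP-D3(BJ)/def2-SVP in the gas phase.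

I take one look back at the barriers: the barrier in electronic energy above the separated molecules at B3LYP-D3(BJ)/def2-SVP in the gas phase for the cyanomethyl member, 9.7 kcal/mol, is lower than that for the vinyl member, 11.7 kcal/mol.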